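`C[C:2]#[N+:5][N-:9]c1ccccc1.C[C:7]#[C:1]CO`

Take only the drawing at first, and ask what sits on the reacting atoms. The partner `C[C:2]#[N+:5][N-:9]c1ccccc1` carries a methyl group on C2 and a phenyl group on N9, with N5 between those two atoms. The alkyne partner carries a methyl group on C7. On C1 it carries the group that varies: hydroxymethyl in `C[C:7]#[C:1]CO`, trifluoromethyl in `C[C:7]#[C:1]C(F)(F)F`. Two bonds form in each member, C2-C7 and N9-C1. The change therefore stands directly on an atom that gains a bond.

What should such a change do? From the structures one would expect the barrier to depend on how good an acceptor the alkyne is. The forecaster reasoned that the trifluoromethyl group would pull the empty orbital of the alkyne down. It reasoned that the group would also make C7 the electrophilic site, the atom that a nucleophilic C2 would attack. The forecaster judged that the hydroxymethyl group would leave an ordinary, sluggish alkyne. The forecaster expected the trifluoromethyl member to have the lower barrier, and it guessed a size for the gap.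

One convention comes ahead of any energy: barriers are counted from the complex of the two partners; unless something else is named they are given in electronic energy, in the gas phase, at ωB97M-V/def2-TZVP//B3LYP-D3(BJ)/def2-SVP. As to the direction of the effect, the blind forecast that the trifluoromethyl member would have the lower barrier holds: the barrier in electronic energy above the complex of the two partners at ωB97M-V/def2-TZVP//B3LYP-D3(BJ)/def2-SVP in the gas phase for the trifluoromethyl member, 9.7 kcal/mol, is lower than that for the hydroxymethyl member, 13.8 kcal/mol. And the width of the gap between the members? In the calculation, the barrier in electronic energy above the complex of the two partners at ωB97M-V/def2-TZVP//B3LYP-D3(BJ)/def2-SVP in the gas phase of the hydroxymethyl member lies 4.1 kcal/mol above that of the trifluoromethyl member. The blind forecast of 3.0 kcal/mol for the gap by which the trifluoromethyl member would lie below the other, both barriers taken in electronic energy above the complex of the two partners at ωB97M-V/def2-TZVP//B3LYP-D3(BJ)/def2-SVP in the gas phase, came out 1.1 kcal/mol too small, which counts as a hit.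

Does the pair of barriers hang on the method? The hydroxymethyl member has a barrier for the hydroxymethyl member of 11.3 kcal/mol in electronic energy above the complex of the two partners at B3LYP-D3(BJ)/def2-SVP in the gas phase. The trifluoromethyl member has a barrier for the trifluoromethyl member of 8.1 kcal/mol in electronic energy above the complex of the two partners at B3LYP-D3(BJ)/def2-SVP in the gas phase.

A barrier alone says nothing about the structure at its top, and that has to be looked at bond by bond. The varied group stands on C1. How long is N9-C1 at each saddle point? In the computed structures, N9-C1 at the transition state of the trifluoromethyl member, 2.45 Å, is shorter than that bond at the transition state of the hydroxymethyl member, 2.58 Å. And the bond at the other carbon of the alkyne, the one that bears the methyl group? The optimised geometries give this answer: C2-C7 at the transition state of the trifluoromethyl member, 2.34 Å, is longer than that bond at the transition state of the hydroxymethyl member, 2.23 Å.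

Lengths need a second measure beside them: the bond orders are of Wiberg's kind, in the IAO basis, at B3LYP-D3(BJ)/def2-SVP. How evenly do the two bonds of the trifluoromethyl member stand? Here C2-C7 and N9-C1 are about equally far along at the transition state of the trifluoromethyl member. And across the pair? The two members are about the same in the share of its change in bond order that C2-C7 has made and the share of its change in bond order that N9-C1 has made, all at the transition state. Where on the path do the saddle points lie? By the calculation, the transition state is early in both members.

Where does each path end? For the two products, the reaction energy in electronic energy between the minima at the two ends of the path at ωB97M-V/def2-TZVP//B3LYP-D3(BJ)/def2-SVP in the gas phase for the trifluoromethyl member, -104.2 kcal/mol, is lower than that for the hydroxymethyl member, -98.7 kcal/mol.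

Does the barrier go along with the C2-C7 distance in this pair?

In this pair the lower barrier in electronic energy above the complex of the two partners at ωB97M-V/def2-TZVP//B3LYP-D3(BJ)/def2-SVP in the gas phase goes with the longer C2-C7 distance at the transition state.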